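`CCC[C:4]#[N+:6][S-:1].CO[CH:3]=[CH2:2]>>CCC[C:4]1=[N:6][S:1][C@@H:3](OC)[CH2:2]1`

`Fc1ccccc1[C:4]#[N+:6][S-:1].CO[CH:3]=[CH2:2]>>CO[C@@H:3]1[S:1][N:6]=[C:4](c2ccccc2F)[CH2:2]1`

The pair shown is made of two reactions of a single class: each time, from left to right as drawn, a 1,3-dipolar cycloaddition of a nitrile sulfide to an alkene.

The single change between the two is the group on C4: propyl in the propyl member, drawn first, and 2-fluorophenyl in the 2-fluorophenyl member, drawn second. The left-hand side of each has two molecules. One is the nitrile sulfide, a chain of C4, N6 and S1, with C4-N6 drawn triple, a positive charge on N6 and a negative charge on S1. The other is the alkene, with C2-C3 drawn double and a methoxy group on C3. The right-hand side of each is one neutral molecule with a five-membered ring. Around that ring run S1, N6, C4, C2 and C3, closing back on S1. Two bonds are new on the right-hand side: C4-C2 and S1-C3. C4-N6 is drawn double there, C2-C3 drops to a single bond, and both charges are gone. No bond is gone altogether. The changed group is bonded directly to C4 on both sides, and C4 is one of the atoms whose bonds change, so the group stands on such an atom. In the 2-fluorophenyl member the fluorine is further off, on the phenyl ring carbon next to the one bonded to C4.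

Both reaction energies are defined alike: the difference between the separate, relaxed molecules of the two sides, with the left-hand side subtracted; what is compared throughout is the electronic reaction energy in the gas phase; two reaction energies within 1.0 kcal/mol of each other are too close to call; otherwise the more negative one is named as the lower; the same structures, those optimised at B3LYP-D3(BJ)/def2-SVP, are used at both levels. At M06-2X/def2-TZVP the reaction energy of the propyl member is -42.9 kcal/mol and that of the 2-fluorophenyl member -45.1 kcal/mol: the 2-fluorophenyl member is lower in reaction energy by 2.2 kcal/mol. The propyl member has a reaction energy of -49.1 kcal/mol at ωB97M-V/def2-TZVP, the 2-fluorophenyl member one of -51.3 kcal/mol: a difference of 2.2 kcal/mol, and the 2-fluorophenyl member lies lower. On paper, the 2-fluorophenyl member's reaction forwards and the propyl member's backwards add up to an exchange, whose energy is the 2-fluorophenyl member's reaction energy less the propyl member's. Between M06-2X/def2-TZVP and ωB97M-V/def2-TZVP the shifts in reaction energy are -6.2 kcal/mol for the propyl member, -6.2 kcal/mol for the 2-fluorophenyl member: the difference stays at -2.2 kcal/mol, the same to the tenth. From 638 reactions of this class 1,143 pairs were formed and counted: by size, reaction energies shift by 6.0 kcal/mol in the median and differences change by 0.4 kcal/mol; eight in ten differences change by no more than 0.8 kcal/mol; 896 pairs can be ranked at M06-2X/def2-TZVP, and at ωB97M-V/def2-TZVP the ranking is unchanged in 829, reversed in none and lost, as too close, in 67; this pair is one of the pairs counted for the class. In the case of one more pair from this class, take the difference as it stands at M06-2X/def2-TZVP and use that value at ωB97M-V/def2-TZVP: eight pairs out of ten stay within 0.8 kcal/mol; in 829 of the 896 ranked pairs the lower member stays the same; single reaction energies are shifted at least twice as much, 6.0 kcal/mol against 0.4 kcal/mol in the median; the accuracy of either level is not what these counts test. The rule holds exactly here: the difference is the same to the tenth at both settings; the ranking is the same both times: the 2-fluorophenyl member lies lower at M06-2X/def2-TZVP and at ωB97M-V/def2-TZVP.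

How often such an estimate holds was counted on some computed cases of the class; for further cases it may hold less often.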